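`CC(C)(C)[CH:8]=[N+:2]=[N-:5].N#CC[C:4]#[CH:6]`

A tert-butyl group sits on the diazo carbon C8 of `CC(C)(C)[CH:8]=[N+:2]=[N-:5]`: C8 is bonded to the quaternary carbon of that group and to one hydrogen. From C8 the dipole runs through the central nitrogen N2, which bears the formal positive charge, to the terminal nitrogen N5, which bears the formal negative charge. The second molecule, `N#CC[C:4]#[CH:6]`, is a terminal alkyne. Its end carbon C6 bears one hydrogen, and its inner carbon C4 bears a cyanomethyl group, a methylene carbon that links C4 to the cyano group. Two bonds form between the molecules: C8-C6 joins the diazo carbon to the end carbon of the alkyne, and N5-C4 joins the terminal nitrogen to the substituted alkyne carbon. C8-N2 drops to a single bond, and C6-C4 drops to a double bond. At the transition state the reacting atoms form a ring of five atoms. The product `CC(C)(C)[C@@H:8]1[N:2]=[N:5][C:4](CC#N)=[CH:6]1` is a five-membered ring with no formal charges, and its C8 is a saturated ring carbon, drawn as a stereocentre with one configuration.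

The numbers of 48 reactions of our own computing, each, as drawn, a 1,3-dipolar cycloaddition of a diazo compound to an alkyne, stand together on a card (a summary in numbers, counted over reactions of one class) of this reaction's class; all of them pair a diazo compound with a terminal alkyne; the card takes, of each reaction, the path that bonds the substituted carbon of the alkyne to the nitrogen end of the dipole. From one of the card's reactions to the next the group on the diazo carbon and the group on the triple bond change; nothing else that is drawn differs among them. All energies here are electronic, at ωB97M-V/def2-TZVP//B3LYP-D3(BJ)/def2-SVP in the gas phase, and a barrier is measured from the separated molecules. From 11.1 kcal/mol to 18.4 kcal/mol run the middle eight tenths of the card's barriers; the median of all is 15.1 kcal/mol. As an estimate for a member left out, the median of the others has a mean absolute error of 2.2 kcal/mol; for 44% of the members it lies within two kcal/mol. For this reaction, left out of the count, the card says 15.2 kcal/mol. 11.2 kcal/mol is the barrier from this reaction's own calculation. That lies at the lower edge of the span of the card's middle eight tenths, within 0.1 kcal/mol of that end. The estimate stands 4.0 kcal/mol too high, which is larger than the 2.2 kcal/mol that the card errs by on the mean. At the saddle point, for C8-C6 eight of ten of the card's reactions have 2.15 Å to 2.25 Å, the card estimates 2.21 Å, and the calculation gives 2.27 Å; for N5-C4 eight of ten of the card's reactions have 2.30 Å to 2.54 Å, the card estimates 2.39 Å, and the calculation gives 2.36 Å.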